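Let us start with what stands on the board. We have two molecules, `[CH2:3]=[CH:5][CH:7]=[CH2:6]` and `COc1ccccc1[CH:8]=[O:1]`. In the diene, C3 and C6 are the two methylene ends, and each is bonded to an inner carbon: C3 to C5, C6 to C7. The inner carbons carry one hydrogen each and are joined to each other. There is no substituent anywhere on this chain. In the aldehyde, C8 carries one hydrogen, a double bond to O1 and a benzene ring. The methoxy group stands on the ring position adjacent to the carbon that holds C8. O1 has nothing else on it.

Now we draw the change: `[CH2:3]=[CH:5][CH:7]=[CH2:6].COc1ccccc1[CH:8]=[O:1]>>COc1ccccc1[C@H:8]1[CH2:3][CH:5]=[CH:7][CH2:6][O:1]1`. Two bonds form, C3-C8 and C6-O1. C8-O1 drops to a single bond, C3-C5 and C7-C6 drop to single bonds, and C5-C7 rises to a double bond. We can walk round the new ring of six atoms: O1, C8, C3, C5, C7, C6, and back to O1.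

Where, then, is the fork? Both paths make the same two bonds. They go by name, exo and endo. The exo path ends in `COc1ccccc1[C@H:8]1[CH2:3][CH:5]=[CH:7][CH2:6][O:1]1` and the endo path in `COc1ccccc1[C@@H:8]1[CH2:3][CH:5]=[CH:7][CH2:6][O:1]1`. Side by side, the two drawings are mirror images, but the hand drawn at C8 is arbitrary: each path gives both enantiomers.

What might decide between them, from the structures alone? The forecaster reasoned that the choice would rest on two weak effects. One would be the cost of tucking the aryl ring in against the diene. The other would be an attractive contact between that ring and the developing pi system of the diene. The forecaster thought that the ring could twist about its bond to C8 and turn the methoxy group outward. It reasoned that the methoxy-bearing ring would offer extra surface for the contact. The forecaster reasoned that the cost would partly cancel the contact. The forecaster expected that the endo path would have the lower barrier by a small margin.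

We fix the convention here: the level is ωB97M-V/def2-TZVP//B3LYP-D3(BJ)/def2-SVP in the gas phase, the energies are given in electronic energy and a barrier is counted from the separated molecules, unless something else is named. Concerning the order of the two paths, the blind forecast that the endo path would have the lower barrier holds: the barrier in electronic energy above the separated molecules at ωB97M-V/def2-TZVP//B3LYP-D3(BJ)/def2-SVP in the gas phase on the endo path, 24.8 kcal/mol, is lower than that on the exo path, 26.7 kcal/mol. The blind forecast of 1.2 kcal/mol for the gap by which the endo path would lie below the other, both barriers taken in electronic energy above the separated molecules at ωB97M-V/def2-TZVP//B3LYP-D3(BJ)/def2-SVP in the gas phase, came out 0.7 kcal/mol too small, which counts as a hit.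

Now we follow each path to its saddle point. By bond order is meant the Wiberg bond order in the IAO basis, at B3LYP-D3(BJ)/def2-SVP. The exo transition state has lengths of 2.14 Å for C3-C8 and 1.93 Å for C6-O1 at the exo transition state, and C6-O1 and C3-C8 are about equally far along at the exo transition state. On the endo side the optimised structure has lengths of 2.09 Å for C3-C8 and 1.95 Å for C6-O1 at the endo transition state, and at the endo transition state, C3-C8 and C6-O1 are about equally far along. We also place each saddle point along its path: the transition state is central in both paths.

Let us set the two paths side by side. The barrier in electronic energy above the separated molecules at ωB97M-V/def2-TZVP//B3LYP-D3(BJ)/def2-SVP in the gas phase of the endo path lies 1.9 kcal/mol below that of the exo path, and the endo path is favoured over the exo path, of the paths computed.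

What do the two transition states show when we lay one over the other, quantity by quantity? The two paths are about the same in the C6-O1 distance, the share of its change in bond order that C3-C8 has made and the share of its change in bond order that C6-O1 has made, all at the transition state. Then we look at the new carbon-carbon bond: C3-C8 at the exo transition state, 2.14 Å, is longer than that bond at the endo transition state, 2.09 Å.

Next we ask where the two paths end. The reaction energy in electronic energy between the separate, relaxed molecules of the two sides at ωB97M-V/def2-TZVP//B3LYP-D3(BJ)/def2-SVP in the gas phase on the exo path, -24.9 kcal/mol, and that on the endo path, -24.9 kcal/mol, are about the same. One more pair of barriers goes on the board: the barrier in electronic energy above the separated molecules at B3LYP-D3(BJ)/def2-SVP in the gas phase on the exo path, 21.6 kcal/mol, is higher than that on the endo path, 20.0 kcal/mol.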